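The question is which bonds change in `C=[C:5]1O[CH:1]=[CH:3][N:8]=[C:2]1C>>C=[C:5]1O[CH:1]1[CH:3]=[N+:8]=[C-:2]C` and what barrier the step carries in two kinds of calculation. A methylene group stands on C5 and a methyl group on C2, the ring oxygen links C5 to C1, and C1 and C3 each carry one hydrogen. What changes in this step is this: a carbon-carbon bond forms, a carbon-carbon bond breaks, a carbon-nitrogen single bond becomes a double bond and a carbon-carbon double bond becomes a single bond; the class of this step holds steps that start from one molecule, taken from a public data set and computed anew, that share one pattern of such changes with it. For the class it counts which bonds change and which of them share an atom, nothing else in the molecule; no member has more than 9 non-hydrogen atoms.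

The reactant `C=[C:5]1O[CH:1]=[CH:3][N:8]=[C:2]1C` is a six-membered ring of C5, the oxygen, C1, C3, N8 and C2. It has one double bond between C1 and C3 and another between N8 and C2, and the methylene double bond lies outside the ring. C5-C2 breaks, which opens this ring, and C5-C1 forms. C1-C3 drops to a single bond, and C3-N8 rises to a double bond. At the saddle point the reacting atoms C5, C1, C3, N8 and C2 form a ring of five atoms. New in the product `C=[C:5]1O[CH:1]1[CH:3]=[N+:8]=[C-:2]C` is a three-membered ring of C5, the oxygen and C1, and C1 now bears an open chain that starts at C3. N8 stands in that chain between two double bonds and carries a positive formal charge. The chain ends at C2, which bears the methyl group and a negative formal charge.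

Counted from the minimum at the reactant end of the path: electronic energies, gas phase, geometries from B3LYP-D3(BJ)/def2-SVP throughout. +0.4 kcal/mol: by so much this step's barrier moves from B3LYP/def2-SVP, 88.9 kcal/mol, to B3LYP-D3(BJ)/def2-SVP, 89.3 kcal/mol. The 38 steps of its class computed alike show -1.1 kcal/mol in the median for that change, eight of ten between -2.3 kcal/mol and +0.2 kcal/mol: this step lies over the upper end of that span. Here the allowance outweighs the class's median move, -1.1 kcal/mol; what carries over to a next step computed alike is the barrier at B3LYP/def2-SVP plus the class's median, with an allowance of 1.3 kcal/mol, as an estimate of the barrier at B3LYP-D3(BJ)/def2-SVP: it held in eight of ten or more of these steps. Left as it stands, this step's 88.9 kcal/mol at B3LYP/def2-SVP lies 0.4 kcal/mol from its barrier at B3LYP-D3(BJ)/def2-SVP; once the median is added the distance is 1.5 kcal/mol (the sum: 87.8 kcal/mol): outside the allowance; on this step the median added makes the miss larger, not smaller. This step is one of the 38 steps counted.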